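Which bonds have to change before `C#C[C@@H](C)CO` can fall apart into `C=C=CC` and `C=O`? Read from the labelled reaction `C[C@H:3]([C:2]#[CH:4])[CH2:5][OH:8]>>C[CH:3]=[C:2]=[CH2:4].[O:8]=[CH2:5]`, the list is short. C4-H8 forms. O8-H8 breaks, and C3-C5 breaks. Around these three, the drawn structures change as well: C5-O8 rises to a double bond, C3-C2 rises to a double bond, and C2-C4 drops to a double bond. So the hydroxyl hydrogen H8 travels to the terminal alkyne carbon C4, the methylene carbon C5 leaves with O8 as the carbonyl fragment, and the carbon chain that stays becomes the allene.

What shape does the saddle point need for that? The atoms involved are C4, C2, C3, C5, O8 and H8, and at the saddle point these reacting atoms form a ring of six atoms.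

Before any energy is quoted, a sceptic has to know what kind of number it is. Here the level is B3LYP-D3(BJ)/def2-SVP in the gas phase and the energies are given in electronic energy, unless something else is named; a barrier is counted from the minimum at the reactant end of the path. The saddle point and the minima on both sides of it were optimised at that level, and every other level named below is a single point on those structures.

How high is the barrier, then, and what does each level say about it? For this step, the barrier in electronic energy above the minimum at the reactant end of the path in the gas phase, always with the saddle point and the minima on both sides as optimised at B3LYP-D3(BJ)/def2-SVP, comes to 38.3 kcal/mol at B3LYP-D3(BJ)/def2-SVP, 39.1 kcal/mol at B3LYP/def2-SVP and 46.0 kcal/mol at M06-2X/def2-TZVP.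

The reaction energy is a separate question. What separates the two ends of the path? The geometry's own level yields a reaction energy in electronic energy between the minima at the two ends of the path at B3LYP-D3(BJ)/def2-SVP in the gas phase that comes to 10.1 kcal/mol. With the dispersion term left out, the calculation finds a reaction energy in electronic energy between the minima at the two ends of the path at B3LYP/def2-SVP//B3LYP-D3(BJ)/def2-SVP in the gas phase that comes to 9.4 kcal/mol. The third level returns a reaction energy in electronic energy between the minima at the two ends of the path at M06-2X/def2-TZVP//B3LYP-D3(BJ)/def2-SVP in the gas phase that comes to 16.4 kcal/mol.

Now the shifts in the barrier against the geometry's own level, in the same order. What does the dispersion term do by itself? Here, at B3LYP-D3(BJ)/def2-SVP, in electronic energy, the D3(BJ) dispersion term moves the barrier, counted from the minimum at the reactant end of the path, by 0.8 kcal/mol, which counts as about the same. And what does the change of both functional and basis set do? For this saddle point, in electronic energy in the gas phase, the change from B3LYP-D3(BJ)/def2-SVP to M06-2X/def2-TZVP//B3LYP-D3(BJ)/def2-SVP raises the barrier, counted from the minimum at the reactant end of the path, by 7.7 kcal/mol.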